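How do the bonds change in `C[C:4](=O)[NH:3][C@H:2](C)O>>[H]/[N:3]=[C:2](\C)O.C[CH:4]=O`, and what does the calculation give for the barrier of this step?

Start with the bonds that have to be made and broken: C4-H2 forms, C2-H2 breaks, N3-C4 breaks, and C2-N3 rises to a double bond. By its class are meant the steps of two public data sets, computed anew, that share its pattern of bonds formed, broken and changed in order between the same elements. Now take the reactant, `C[C:4](=O)[NH:3][C@H:2](C)O`, atom by atom. It is a single neutral molecule, an amide, and no charge is drawn on any atom. C4 is the carbonyl carbon of the acetyl group: it carries a methyl group, a double bond to oxygen and a single bond to N3. N3 is the amide nitrogen, and it has three neighbours: C4, C2 and one hydrogen. C2 is a stereocentre with four different neighbours: N3, a methyl group, a hydroxyl group and the hydrogen H2. So C2 and C4 are linked through N3, and H2 stands on C2. The methyl groups, the hydroxyl group, the carbonyl oxygen and the hydrogen on N3 appear nowhere in the list of changing bonds.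

H2 has to pass from C2 to C4, and N3 has to part from C4. At the saddle point the reacting atoms form a ring of four atoms: C2, N3, C4 and H2. The one molecule gives two. One product is `[H]/[N:3]=[C:2](\C)O`, in which C2 has no hydrogen and is double-bonded to N3. The other is `C[CH:4]=O`, an aldehyde, in which C4 bears the former H2 where N3 stood.

Electronic energies in the gas phase, barriers from the minimum at the reactant end of the path; both levels on geometries from B3LYP-D3(BJ)/def2-SVP. Between M06-2X/def2-TZVP and ωB97M-V/def2-TZVP this step's barrier moves by -1.0 kcal/mol: from 72.8 kcal/mol to 71.8 kcal/mol. The 86 steps of its class computed alike show -1.1 kcal/mol in the median for that change, eight of ten between -2.0 kcal/mol and -0.3 kcal/mol: this step lies inside that span. In eight of ten or more of these steps the class's median, added to the barrier at M06-2X/def2-TZVP, gave the barrier at ωB97M-V/def2-TZVP to within 0.9 kcal/mol: on a next step of the class computed alike allow for that much. This step's own sum, 71.7 kcal/mol, misses its barrier at ωB97M-V/def2-TZVP by 0.1 kcal/mol: within the allowance; with nothing added the two barriers lie 1.0 kcal/mol apart; this step is one of the 86 steps counted.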